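The cyclopropane ring with its chlorophenyl group, the benzene ring with its dimethylamino group and the arene on ruthenium persist on both sides of the step. A ketone and a ruthenium hydride complex are the partners: `CN(C)c1ccc([C:4]([C@@H]2C[C@H]2c2ccc(Cl)cc2)=[O:6])cc1.[RuH:5]<-1<-2<-3<-4<-5<-6(<-[c]7(C)[cH]5[c]4(C)[cH]3[c]1([cH]72)C)[N](S(c1ccc(C)cc1)(=O)=O)CC[NH2:3]6>>CN(C)c1ccc([C@H:4]([C@@H]2C[C@H]2c2ccc(Cl)cc2)[OH:6])cc1.[Ru:5]<-1<-2<-3<-4<-56(<-[c]7([cH]5[c]4(C)[cH]1[c]3(C)[cH]72)C)[NH:3]CC[N]6S(c1ccc(cc1)C)(=O)=O`. The step is a transfer of two hydrogens, one from ruthenium and one from nitrogen, to a carbonyl group. The metal Ru5 carries the hydride H5, and the amine nitrogen N3, bonded to Ru5, carries the proton H3. The ketone carbon C4 bears O6, the aryl ring and the cyclopropane ring. As the drawing has it, C4-H5 and O6-H3 form, and Ru5-H5 and N3-H3 break. The origin of both energies and geometries is a neural network potential named OrbMol v2. The ligands of Ru5 at the start include mesitylene and a tosylated ethylenediamine. This is one step of the cycle, from a complex treated as already formed. The two drawn molecules make up one complex at the start and at the end. The aromatic ring on C4 points away from the ring ligand of Ru5, and the opposite arrangement was not computed.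

The forecaster saw the drawing, the kind of step, the method and a note on the starting form, and no number. The forecaster read the step as delivery of the hydride H5 to C4 together with the proton H3 to O6, around a single ring of atoms, with no lasting separation of charge. It took the start to be a complex already held together between N3-H3 and O6, and it therefore charged the barrier nothing for bringing the partners together. It judged the ketone a poor acceptor, reasoning that the para dimethylamino group pushed electron density through the ring into the carbonyl and that the cyclopropyl group donated as well, which left C4 less electrophilic than in a simple aryl ketone. It added a little for the stabilising contact between aryl ring and ring ligand that this arrangement gave up, and it set the electron-rich methylated arene and the hydridic H5 against these costs. For the end, it expected the amido metal to gain from donation by its nitrogen and from an attraction between O6-H3 and N3, yet it reasoned that the lost push-pull conjugation of the carbonyl left the step somewhat uphill. It concluded that a weak acceptor and an uphill step pointed to a somewhat late saddle point for the hydride transfer.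

OrbMol v2 imitates ωB97M-V/def2-TZVPD, and a small network trained at that level on similar steps corrected its electronic energies. Zero-point energy is left out of the electronic energies, while a hydrogen moves in this step. Gas-phase electronic energy is meant, measured from the starting form. The path climbs to a saddle point 19.1 kcal/mol above the start. Just one starting conformer and arrangement of the partners was followed. The guess for the barrier, 13.0 kcal/mol, came out 6.1 kcal/mol too low. The end lies 4.1 kcal/mol above the start, which leaves a return barrier of 15.0 kcal/mol. The guess for the end minus the start, 4.0 kcal/mol, lay 0.1 kcal/mol too low.

The geometry of the transfer follows. At the saddle point the hydride lies nearer to carbon than to the metal but still bridges both, and the proton is on the move. C4-H5 is 1.22 Å at the saddle point, and Ru5-H5 is 1.89 Å in the transition structure. On C4-H5 in the transition state the forecaster said 1.50 Å, which is 0.28 Å too long, and on Ru5-H5 in the transition state the forecaster said 1.76 Å, which is 0.13 Å too short. O6-H3 reads 1.32 Å in the transition structure, and N3-H3 is 1.19 Å at the saddle point. Ru5, N3, H3, O6, C4 and H5 together make up the ring of the transfer. The angle Ru5-H5-C4 is 153° in the transition structure, and at the saddle point the angle N3-H3-O6 comes to 167°. Ru5-N3 is 2.09 Å in the transition structure, and O6-C4 is 1.33 Å in the transition state. No bond lengths are given for the start and the end, as too few were checked. The last point concerns the course of the path. The path runs through to the alcohol, and it is less sure that no ion pair, with the hydride alone moved, lies on the way behind a saddle point of its own.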